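`C=[C:3](/[CH:2]=[CH:4]\C)[N:7](N)O`

One bond has to be made here: N7-C4 forms. Nothing is cut outright. Beside that new bond, C2-C4 is drawn double in the starting material `C=[C:3](/[CH:2]=[CH:4]\C)[N:7](N)O` and single in `C=[C:3]1[CH-:2][C@@H:4](C)[N@+:7]1(N)O`, so C2-C4 drops to a single bond. C3 carries N7 from the start and keeps its methylene end throughout.

Reading the drawings as a bench chemist does, N7 is the nitrogen bearing a hydroxy group and an amino group, and it sits on C3. C3 is joined to C2, and C2 to C4, which carries the methyl group. When N7 reaches across to C4, the reacting atoms N7, C3, C2 and C4 make up a ring of four atoms at the saddle point. In the product as drawn, N7 has four substituents and a formal positive charge, while C2 is left with a formal negative charge. C4 becomes a stereocentre.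

That leaves the questions a practical reader asks. How high is the climb to this ring closure? How much energy separates the two ends of the path? And how much does the answer depend on the level chosen for the energy?

A convention is needed before any energy appears: the level is B3LYP-D3(BJ)/def2-SVP in the gas phase and the energies are given in electronic energy, unless something else is named; a barrier is counted from the minimum at the reactant end of the path. The saddle point and the minima on both sides were optimised at B3LYP-D3(BJ)/def2-SVP, and the other levels are single points on those structures.

For the climb itself, the calculation gives a barrier of 66.1 kcal/mol in electronic energy above the minimum at the reactant end of the path at B3LYP-D3(BJ)/def2-SVP in the gas phase. Between the two ends of the path it gives a 54.9 kcal/mol reaction energy in electronic energy between the minima at the two ends of the path at B3LYP-D3(BJ)/def2-SVP in the gas phase.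

Now the neighbouring level by name. Here the calculation gives a barrier of 66.8 kcal/mol in electronic energy above the minimum at the reactant end of the path at B3LYP/def2-SVP//B3LYP-D3(BJ)/def2-SVP in the gas phase. As for the difference, set against B3LYP-D3(BJ)/def2-SVP, B3LYP/def2-SVP//B3LYP-D3(BJ)/def2-SVP moves the barrier, counted from the minimum at the reactant end of the path, by 0.6 kcal/mol, which counts as about the same, both in electronic energy in the gas phase. For the step as a whole the same level gives a 55.7 kcal/mol reaction energy in electronic energy between the minima at the two ends of the path at B3LYP/def2-SVP//B3LYP-D3(BJ)/def2-SVP in the gas phase.

Then the remaining level. For the step as a whole the calculation gives a 52.7 kcal/mol reaction energy in electronic energy between the minima at the two ends of the path at M06-2X/def2-TZVP//B3LYP-D3(BJ)/def2-SVP in the gas phase. For the climb it gives a barrier of 66.5 kcal/mol in electronic energy above the minimum at the reactant end of the path at M06-2X/def2-TZVP//B3LYP-D3(BJ)/def2-SVP in the gas phase. As for the difference, set against B3LYP-D3(BJ)/def2-SVP, M06-2X/def2-TZVP//B3LYP-D3(BJ)/def2-SVP moves the barrier, counted from the minimum at the reactant end of the path, by 0.4 kcal/mol, which counts as about the same, both in electronic energy in the gas phase.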